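In `COC(=O)[c:5]1o[cH:6][cH:3][cH:9]1.Fc1cc(F)cc([CH:2]=[O:7])c1>>COC(=O)[C@:5]12O[C@H:6]([CH:3]=[CH:9]1)[O:7][C@H:2]2c1cc(F)cc(F)c1`, the ester group sits on C5, next to the ring oxygen of the furan, and C6 on the other side of that oxygen carries hydrogen. C2, the aldehyde carbon, bears a phenyl ring with two fluorine atoms. As drawn, from left to right, this step is a hetero-Diels-Alder reaction of a diene with a heterodienophile. The new bonds C5-C2 and C6-O7 form. C2-O7, C5-C9 and C3-C6 drop to single bonds, and C9-C3 rises to a double bond. The reacting atoms make up a ring of six atoms at the exo transition state.

The forecaster reasoned that the furan ring would give up its special stabilisation on acting as a diene. It thought the carbonyl group a poor partner with a strong, polarized pi bond. The forecaster expected the ester and the two fluorine atoms to help a little, and it expected those costs to outweigh that help. The forecaster reasoned that two new sigma bonds would be paid for with the carbonyl pi bond and the stabilisation of the furan. It expected a net release of energy on the electronic surface.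

The setting, unless another is named: electronic energy, ωB97M-V/def2-TZVP//B3LYP-D3(BJ)/def2-SVP, the gas phase, with a barrier measured from the separated molecules. The saddle point stands at a barrier of 22.6 kcal/mol above the separated molecules, in electronic energy at ωB97M-V/def2-TZVP//B3LYP-D3(BJ)/def2-SVP in the gas phase. Turning to the height of that saddle point, the blind forecast of 31.0 kcal/mol for the barrier in electronic energy above the separated molecules at ωB97M-V/def2-TZVP//B3LYP-D3(BJ)/def2-SVP in the gas phase came out 8.4 kcal/mol too high. Zero-point energy comes next, with a barrier of 23.7 kcal/mol above the separated molecules, in electronic energy with zero-point energy at ωB97M-V/def2-TZVP//B3LYP-D3(BJ)/def2-SVP in the gas phase. Enthalpy gives a barrier of 23.1 kcal/mol above the separated molecules, in enthalpy at ωB97M-V/def2-TZVP//B3LYP-D3(BJ)/def2-SVP in the gas phase. Free energy brings a barrier of 37.9 kcal/mol above the separated molecules, in free energy (harmonic, 1 atm) at ωB97M-V/def2-TZVP//B3LYP-D3(BJ)/def2-SVP in the gas phase. The treatment of low modes after Grimme places each vibration's entropy between that of a harmonic oscillator and that of a free rotor, closer to the rotor the softer the vibration, while zero-point energy and enthalpy stay harmonic. That treatment gives a barrier of 38.8 kcal/mol above the separated molecules, in free energy (low modes after Grimme, 1 atm) at ωB97M-V/def2-TZVP//B3LYP-D3(BJ)/def2-SVP in the gas phase. A change of standard state leads to a barrier of 36.0 kcal/mol above the separated molecules, in free energy (harmonic, 1 M) at ωB97M-V/def2-TZVP//B3LYP-D3(BJ)/def2-SVP in the gas phase. With the low modes treated after Grimme, the same change leads to a barrier of 36.9 kcal/mol above the separated molecules, in free energy (low modes after Grimme, 1 M) at ωB97M-V/def2-TZVP//B3LYP-D3(BJ)/def2-SVP in the gas phase.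

The level of theory comes next: the barrier in electronic energy above the separated molecules in the gas phase, always with the saddle point and the minima on both sides as optimised at B3LYP-D3(BJ)/def2-SVP, comes to 22.6 kcal/mol at B3LYP-D3(BJ)/def2-SVP, 33.3 kcal/mol at B3LYP/6-31G(d), 18.4 kcal/mol at PBE0-D3(BJ)/def2-SVP and 22.6 kcal/mol at ωB97M-V/def2-TZVP. Starting from the level of the geometries, from B3LYP-D3(BJ)/def2-SVP to B3LYP/6-31G(d)//B3LYP-D3(BJ)/def2-SVP the barrier, counted from the separated molecules, rises by 10.7 kcal/mol; both barriers are in electronic energy in the gas phase. Beside it, from B3LYP-D3(BJ)/def2-SVP to PBE0-D3(BJ)/def2-SVP//B3LYP-D3(BJ)/def2-SVP the barrier, counted from the separated molecules, falls by 4.2 kcal/mol; both barriers are in electronic energy in the gas phase.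

The step ends with an 11.9 kcal/mol reaction energy between the minima at the two ends of the path, in electronic energy at ωB97M-V/def2-TZVP//B3LYP-D3(BJ)/def2-SVP in the gas phase. The same minima show a 21.2 kcal/mol reaction energy between the minima at the two ends of the path, in electronic energy at B3LYP-D3(BJ)/def2-SVP in the gas phase. The separated species show a 4.4 kcal/mol reaction energy between the separate, relaxed molecules of the two sides, in electronic energy at ωB97M-V/def2-TZVP//B3LYP-D3(BJ)/def2-SVP in the gas phase. The blind forecast of -4.0 kcal/mol for the reaction energy in electronic energy between the separate, relaxed molecules of the two sides at ωB97M-V/def2-TZVP//B3LYP-D3(BJ)/def2-SVP in the gas phase came out 8.4 kcal/mol too low.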